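Two bonds are at stake in `c1(cccc(c1)C(F)(F)F)CNc1[nH][c:2](c2cnnc-2n1)[O-:1].C(=C)[CH2:7][Br:8]>>c12nncc-1[c:2]([nH]c(n2)NCc1cc(ccc1)C(F)(F)F)[O:1][CH2:7]C=C.[Br-:8]`: O1-C7 has to form and C7-Br8 has to break. The step is a substitution of halide by an aryloxide.

Now look at what sits around those atoms. In the substrate, O1 carries the formal negative charge and stands on C2, a ring carbon that has a hydrogen-bearing ring nitrogen as one neighbour. In the allyl bromide, C7 is a methylene carbon that holds Br8 and is joined to a vinyl group. What about the trifluoromethyl group? It stands on a benzene ring, which is joined through a methylene group and an amino nitrogen to the fused ring system that bears O1. In the products, the allyl group sits on O1 and the bromide stands alone, carrying the negative charge.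

So what do you need to find out? How long are O1-C7 and C7-Br8 at the saddle? How far has each bond changed there? Which partner gives charge? How high is the barrier, and where does the step end?

Take the distances. The reactant has a C7-Br8 separation of 1.97 Å at the reactant end of the path. The transition state shows O1-C7 of length 1.97 Å and C7-Br8 at 2.55 Å at the transition state. In the product you find O1-C7 measuring 1.46 Å at the end of the path.

Now to bond orders and charges: GFN2-xTB gave the Wiberg bond orders and the charges. At the transition state you read a bond order of 0.33 for O1-C7 at the saddle and a bond order of 0.42 for C7-Br8. And the bond that ties the oxygen to the ring? That same saddle point has a bond order of 1.40 for O1-C2.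

Which partner gives charge? The substrate has given up charge at the saddle point, and the allyl bromide has taken up charge at the transition state.

Now for the energies. Behind both geometries and energies stands OrbMol v2, a neural network potential. For this step, gas-phase free energy (low modes treated after Grimme, 1 atm and 298 K) is meant, counted from the separated molecules, unless said otherwise. How high does the barrier lie, then? The calculation returns a 22.8 kcal/mol barrier. And where does the step come out? You get a reaction energy of 27.7 kcal/mol, between the separate, relaxed molecules of both sides. The barrier rests on one initial conformer. The potential stands in for ωB97M-V with def2-TZVPD.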